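`[CH2:8]=[N+:9]=[N-:2].Fc1c(F)c(F)c([C:5]#[CH:1])c(F)c1F>>Fc1c(F)c(F)c([C:5]2=[CH:1][CH2:8][N:9]=[N:2]2)c(F)c1F`

`[CH2:8]=[N+:9]=[N-:2].N#Cc1cccc([C:5]#[CH:1])c1>>N#Cc1cccc([C:5]2=[CH:1][CH2:8][N:9]=[N:2]2)c1`

The two reactions drawn here belong to one class: read from left to right, each is a 1,3-dipolar cycloaddition of a diazo compound to an alkyne.

The single change between the two structures is the aryl group on C5: five fluorine atoms occupy every free position of the ring in the pentafluorophenyl member, and one cyano group stands meta to C5 in the 3-cyanophenyl member. One partner in both members is diazomethane, a chain of three atoms, C8, N9 and N2, drawn with a positive charge on the central N9 and a negative charge on the terminal N2. The other partner is a terminal alkyne: a triple bond joins C1, which carries a hydrogen atom, to C5, which carries the aryl ring.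

Two bonds form, C8-C1 and N2-C5, and they tie the ends of the three-atom chain to the two alkyne carbons. The drawing breaks no bond outright. C8-N9 drops to a single bond, and C1-C5 drops to a double bond.

The changed group is attached directly to C5, an atom that gains a bond in the reaction; the atom on its other side is C1. Within each aryl ring, no bond changes as drawn.

Each product holds a five-membered ring of C5, C1, C8, N9 and N2, free of formal charges. C8 is now a methylene carbon, N9 and N2 are joined by a double bond, and the aryl group remains on C5, next to N2.

Both media use one set of geometries, optimised in the gas phase; which barrier is the lower is said only for gaps over 1.0 kcal/mol; the zero of both barriers is the separated molecules; all barriers here are electronic energies from one level, B3LYP-D3(BJ)/def2-SVP.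

In the gas phase, the pentafluorophenyl member has a barrier of 10.2 kcal/mol and the 3-cyanophenyl member one of 11.5 kcal/mol; between the two lies a gap of 1.3 kcal/mol, the pentafluorophenyl member being the lower.

The barriers in a conductor-like polarizable continuum model of acetonitrile are 10.3 kcal/mol for the pentafluorophenyl member and 11.6 kcal/mol for the 3-cyanophenyl member; the pentafluorophenyl member's is the lower by 1.3 kcal/mol.

Set against the gas phase, the conductor-like model of acetonitrile moves the pentafluorophenyl member's barrier by +0.1 kcal/mol and the 3-cyanophenyl member's by +0.1 kcal/mol; the gap, the 3-cyanophenyl member's barrier less the pentafluorophenyl member's, stays at +1.3 kcal/mol: unchanged to the tenth.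

Taking the counted pairs of the class together, 326 pairs of 312 reactions, by size, the median move is 1.5 kcal/mol for a barrier and 0.6 kcal/mol for a gap, and eight gaps of ten move by 1.4 kcal/mol or less; the order that is called in the gas phase, in 225 pairs, stands in the conductor-like model of acetonitrile in 203, is turned round in 1 and is too close to call in 21; this pair is one of those counted.

If a further pair of this class is in question, what the gap is in the gas phase serves as the estimate in the conductor-like model of acetonitrile, and eight of ten stay within 1.4 kcal/mol of that; against a gap's 0.6 kcal/mol, a barrier's own median move is 1.5 kcal/mol: twice as much or more; how true the continuum model is lies outside these numbers.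

For this pair the gap's move is 0.0 kcal/mol: within the 1.4 kcal/mol that covers eight cases of ten; the pentafluorophenyl member has the lower barrier in the gas phase and in the conductor-like model of acetonitrile alike: the order holds.

How often such an estimate holds was counted on some computed cases of the class; for further cases it may hold less often.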